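The bonds that have to be made and broken are read from the labels of `CN(C)C(=O)[CH:1]=[N+:9]=[N-:6].C/[CH:3]=[CH:8]/C=O>>CN(C)C(=O)[C@H:1]1[N:9]=[N:6][C@@H:8](C=O)[C@@H:3]1C`. The step drawn here, read from left to right, is a 1,3-dipolar cycloaddition of a diazo compound to an alkene. Two bonds form, C1-C3 and N6-C8, and as drawn no bond is lost outright.

The diazo compound `CN(C)C(=O)[CH:1]=[N+:9]=[N-:6]` has a chain of three atoms, C1, N9 and N6. C1 is the carbon end: it bears one hydrogen and the dimethylamide group, attached through the carbonyl carbon, and it is double-bonded to N9. N9 carries the formal positive charge and the terminal atom N6 the formal negative charge. The alkene `C/[CH:3]=[CH:8]/C=O` is an aldehyde with a carbon-carbon double bond between C3 and C8. C3 bears one hydrogen and a methyl group; C8 bears one hydrogen and the aldehyde group, and the two substituents stand trans as drawn.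

At the saddle point the reacting atoms C1, N9, N6, C8 and C3 form a ring of five atoms. C1-N9 drops to a single bond, and C3-C8 drops to a single bond. N9 and N6 are drawn with a double bond on both sides of the arrow.

New in the product `C[C@H:3]1[C@H:8](C=O)[N:6]=[N:9][C@@H:1]1C(=O)N(C)C` is a five-membered ring of three carbons and two adjacent nitrogens, closed by C1-C3 and N6-C8. The formal charges of the diazo group are gone. C1, C3 and C8 each keep their one hydrogen and their substituent, and each is now a stereocentre as drawn.

Counted from the separated molecules: electronic energies, gas phase, geometries from B3LYP-D3(BJ)/def2-SVP throughout. +5.0 kcal/mol: by so much this step's barrier moves from B3LYP-D3(BJ)/def2-SVP, 8.5 kcal/mol, to B3LYP-D3(BJ)/def2-TZVP, 13.5 kcal/mol. Of its class 633 steps are computed alike: for them that move has a median of +2.9 kcal/mol, and eight of ten lie between +2.1 kcal/mol and +4.3 kcal/mol: this step lies over the upper end of that span. A next step of this class computed alike: its barrier at B3LYP-D3(BJ)/def2-SVP plus the class's median, give or take 1.4 kcal/mol, is what to expect at B3LYP-D3(BJ)/def2-TZVP: it held in eight of ten or more of these steps. Held against this step: the sum, 11.4 kcal/mol, lies 2.1 kcal/mol from the barrier at B3LYP-D3(BJ)/def2-TZVP, 13.5 kcal/mol: outside the allowance.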